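The step as drawn is `N#[C:5][CH2:8][NH2:2].CC(O)[CH:6]=[CH2:1]>>[NH:2]=[CH2:8].CC(O)[CH:6]([C:5]#N)[CH3:1]`. On the left, `N#[C:5][CH2:8][NH2:2]` has one methylene carbon, C8, that carries an amino group through N2 and a cyano group through C5. In `[CH2:1]=[CH:6]C(C)O`, the double bond runs from the methylene end C1 to C6, and C6 carries the carbon with the hydroxyl and methyl groups.

Now trace the atoms. H2 moves from N2 to C1, and the cyano group moves from C8 to C6. Two bonds form, C1-H2 and C6-C5, and two break, N2-H2 and C8-C5. C8-N2 rises to a double bond and C6-C1 drops to a single bond, which gives `C=N` and `CC(O)C(C)C#N`. At the saddle point, the reacting atoms form a ring of six atoms.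

Anyone planning a route through this swap of a hydrogen and a cyano group has plain questions. How high is the barrier? What energy separates the two sides? What figure does each level give for this same saddle point?

The saddle point and the minima on both sides were optimised at B3LYP-D3(BJ)/def2-SVP, and every other level here is a single point on those structures. The level is B3LYP-D3(BJ)/def2-SVP in the gas phase and the energies are given in electronic energy, unless something else is named; a barrier is counted from the separated molecules. The calculation finds a barrier of 47.2 kcal/mol in electronic energy above the separated molecules at B3LYP-D3(BJ)/def2-SVP in the gas phase. For the two sides it has a -5.6 kcal/mol reaction energy in electronic energy between the separate, relaxed molecules of the two sides at B3LYP-D3(BJ)/def2-SVP in the gas phase.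

The next level keeps the basis set and leaves the dispersion term out. There the saddle point carries a barrier of 54.3 kcal/mol in electronic energy above the separated molecules at B3LYP/def2-SVP//B3LYP-D3(BJ)/def2-SVP in the gas phase. The two sides come out with a -3.7 kcal/mol reaction energy in electronic energy between the separate, relaxed molecules of the two sides at B3LYP/def2-SVP//B3LYP-D3(BJ)/def2-SVP in the gas phase. As for that term, at B3LYP-D3(BJ)/def2-SVP, in electronic energy, the D3(BJ) dispersion term lowers the barrier, counted from the separated molecules, by 7.1 kcal/mol.

The final level changes both the functional and the basis set. Here the saddle point carries a barrier of 60.9 kcal/mol in electronic energy above the separated molecules at M06-2X/def2-TZVP//B3LYP-D3(BJ)/def2-SVP in the gas phase. The two sides come out with a -5.1 kcal/mol reaction energy in electronic energy between the separate, relaxed molecules of the two sides at M06-2X/def2-TZVP//B3LYP-D3(BJ)/def2-SVP in the gas phase. In electronic energy in the gas phase, the change from B3LYP-D3(BJ)/def2-SVP to M06-2X/def2-TZVP//B3LYP-D3(BJ)/def2-SVP raises the barrier, counted from the separated molecules, by 13.6 kcal/mol.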